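In `[H]/N=C([N:4]=C)/[CH:8]=[CH:1]/C` the central carbon carries three groups: an imine nitrogen with its hydrogen, the nitrogen N4, and the carbon C8. N4 is doubly bonded to a terminal methylene group. C8 is doubly bonded to C1, and C1 bears a methyl group and one hydrogen.

Which bonds must change to reach `[H]/N=C1\[N+:4](=C)[C@H:1](C)[CH-:8]1`? C1-N4 forms, and C8-C1 drops to a single bond. N4, the central carbon, C8 and C1 are then joined in a circle, so the drawn product holds a four-membered ring. The methylene group stays doubly bonded to N4, and the imine group stays on the central carbon, outside the ring.

Where do the formal charges of the product stand? N4 now has four bonds and is drawn with a positive charge. C8 keeps one hydrogen and two single bonds to carbon and is drawn with a negative charge. The open-chain molecule is drawn with no formal charges at all.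

How high is the saddle point between these two minima, and where does the ring product lie against the open chain? Here an energy is needed, and with it a convention: what follows is electronic energy at B3LYP-D3(BJ)/def2-SVP in the gas phase wherever nothing else is named, with each barrier counted from the minimum at the reactant end of the path. The geometries of the saddle point and of the minima on both sides were optimised at that level, and every other level is a single point on them.

For the closure of the ring the optimisation level yields a 55.8 kcal/mol barrier in electronic energy above the minimum at the reactant end of the path at B3LYP-D3(BJ)/def2-SVP in the gas phase. The product end of the path comes with a 44.1 kcal/mol reaction energy in electronic energy between the minima at the two ends of the path at B3LYP-D3(BJ)/def2-SVP in the gas phase.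

What does the second level make of the same step? The calculation finds a 59.3 kcal/mol barrier in electronic energy above the minimum at the reactant end of the path at M06-2X/def2-TZVP//B3LYP-D3(BJ)/def2-SVP in the gas phase. Against the geometry's own level, in electronic energy in the gas phase, the change from B3LYP-D3(BJ)/def2-SVP to M06-2X/def2-TZVP//B3LYP-D3(BJ)/def2-SVP raises the barrier, counted from the minimum at the reactant end of the path, by 3.5 kcal/mol. Between the two ends of the path this level has a 45.7 kcal/mol reaction energy in electronic energy between the minima at the two ends of the path at M06-2X/def2-TZVP//B3LYP-D3(BJ)/def2-SVP in the gas phase.

And the third level? The single points there come to a 59.4 kcal/mol barrier in electronic energy above the minimum at the reactant end of the path at ωB97M-V/def2-TZVP//B3LYP-D3(BJ)/def2-SVP in the gas phase, and the ring product enters with a 46.7 kcal/mol reaction energy in electronic energy between the minima at the two ends of the path at ωB97M-V/def2-TZVP//B3LYP-D3(BJ)/def2-SVP in the gas phase. As for the shift, in electronic energy in the gas phase, the change from B3LYP-D3(BJ)/def2-SVP to ωB97M-V/def2-TZVP//B3LYP-D3(BJ)/def2-SVP raises the barrier, counted from the minimum at the reactant end of the path, by 3.6 kcal/mol.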